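The question is which bonds change in the step `CN(C)C(=O)[C:2]1=[CH:8][C@@H:10]2[CH:7]=[C:1](C)[C@H:3]1[O:5][C:6]2=O>>CN(C)C(=O)[c:2]1[cH:3][c:1](C)[cH:7][cH:10][cH:8]1.O=[C:6]=[O:5]` and how high its barrier is.

Two bonds have to break, C10-C6 and C3-O5, and no bond has to form. The reactant is a bridged lactone, and reading its labels gives the frame of the answer. C3 and C10 are the two bridgeheads, each with one hydrogen. Three bridges join them: C2 and C8, which share a double bond; C1 and C7, which share a double bond; and O5 and C6, the lactone link. C2 carries the dimethylamide group, C1 carries the methyl group, and C6 carries the carbonyl oxygen. The two carbon bridges and the bridgeheads make up a six-membered carbon ring as drawn. The third bridge spans that ring from C3 to C10.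

Cutting C10-C6 and C3-O5 frees the third bridge as one unit, with O5, C6 and the carbonyl oxygen on it. That unit is carbon dioxide, and O5-C6 rises to a double bond in it. The six-membered ring stays behind with all its atoms and becomes the ring of the drawn product. C10-C7, C10-C8, C1-C3 and C3-C2, single as drawn in the reactant, gain double-bond character. C7-C1 and C8-C2, double as drawn in the reactant, are ring bonds of that product ring. C3 stands between C1 and C2, so the methyl and dimethylamide groups end up meta to each other, with C3 and its hydrogen between them.

The next thing to ask is how high the saddle point stands between the bridged lactone and the two products.

No structure was relaxed in a solvent: each number there rests on single points at the gas-phase geometries and is set against the gas phase; energies are electronic, at B3LYP-D3(BJ)/def2-SVP, the barrier counted from the minimum at the reactant end of the path; 0.5 kcal/mol or less counts as about the same. For the loss of carbon dioxide the calculation finds a barrier of 14.8 kcal/mol in the gas phase. The conductor-like model lowers the barrier by 0.8 kcal/mol in acetonitrile and lowers it by 0.4 kcal/mol in toluene: the second counts as about the same as in the gas phase. SMD lowers the barrier by 0.7 kcal/mol in acetonitrile and lowers it by 0.3 kcal/mol in toluene: the second counts as about the same as in the gas phase. For each solvent the two continuum models, the conductor-like one and SMD, give barriers within 0.5 kcal/mol of each other. The charges are IAO charges. The labelled atoms are the six ring carbons C1, C2, C3, C7, C8 and C10 of the drawn reactant, with O5 and C6 of the lactone bridge; at them C10-C6 and C3-O5 break, O5-C6 rises to a double bond, and the six ring bonds turn into those of the ring of the drawn product. At the transition state the labelled atoms bear about as much charge, signs aside, as at the reactant end of the path. Of every 100 steps computed alike whose labelled atoms bear about as much charge, signs aside, at the transition state, acetonitrile in the conductor-like model lowers the barrier in 46, leaves it about the same in 36 and raises it in 18: this step is one of the 46 with the lower barrier; in SMD acetonitrile lowers this step's barrier.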